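Two molecules go in, and the groups next to the reacting atoms can be read straight off the drawing. The amine borane `C1CC1[NH2+:3][BH3-:8]` has a cyclopropyl group and H3 on N3, and H8 on B8, which is bonded to N3. The aldehyde `N#Cc1cccc([CH:5]=[O:1])c1` has its carbonyl carbon C5 on a benzene ring, with a cyano group meta to it. The whole step as drawn is `C1CC1[NH2+:3][BH3-:8].N#Cc1cccc([CH:5]=[O:1])c1>>C1CC1[NH:3][BH2:8].N#Cc1cccc([CH2:5][OH:1])c1`.

The step drawn here, read from left to right, is a transfer of two hydrogens from an amine borane to a carbonyl group.

H3-O1 and H8-C5 form, H3-N3 and B8-H8 break, and C5-O1 drops to a single bond.

The forecaster pictured both hydrogens moving across in one cyclic transition state. It reasoned that this double transfer would avoid charge build-up. It expected the stretching of B8-H8 and H3-N3 and the change of shape at C5 to keep the barrier above that of a simple addition. The forecaster expected the cyano group to make C5 more electrophilic and the aryl ring to resist attack slightly. The cyclopropyl group should make the hydride a little more hydridic and the nitrogen proton a little less acidic, and these effects should roughly offset. For the overall energy, the forecaster reasoned that trading the carbonyl double bond for a carbon-hydrogen and an oxygen-hydrogen bond would pay well. It reasoned that double-bond character between boron and nitrogen in the product would repay part of what is lost there. Conjugation of the carbonyl with the aryl ring should trim the energy released somewhat. The forecaster concluded that the step would be clearly downhill.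

Before any figure, one convention: unless the sentence names something else, read every energy as electronic energy at ωB97M-V/def2-TZVP on geometries from B3LYP-D3(BJ)/def2-SVP in the gas phase and every barrier as measured from the separated molecules. The climb to the saddle point comes to a barrier of 4.3 kcal/mol at ωB97M-V/def2-TZVP//B3LYP-D3(BJ)/def2-SVP in the gas phase, in electronic energy, above the separated molecules. On the height of that climb, the blind forecast of 21.0 kcal/mol for the barrier in electronic energy above the separated molecules at ωB97M-V/def2-TZVP//B3LYP-D3(BJ)/def2-SVP in the gas phase came out 16.7 kcal/mol too high.

That is the bare electronic figure. With zero-point energy included, the calculation has a barrier of 3.2 kcal/mol at ωB97M-V/def2-TZVP//B3LYP-D3(BJ)/def2-SVP in the gas phase, in electronic energy with zero-point energy, above the separated molecules. Enthalpy comes next, with a barrier of 2.7 kcal/mol at ωB97M-V/def2-TZVP//B3LYP-D3(BJ)/def2-SVP in the gas phase, in enthalpy, above the separated molecules.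

The free energy of activation is the difference in free energy between the transition state and the starting point, the quantity a chemist needs for judging how fast a step goes.

The harmonic treatment gives a barrier of 15.6 kcal/mol at ωB97M-V/def2-TZVP//B3LYP-D3(BJ)/def2-SVP in the gas phase, in free energy (harmonic, 1 atm), above the separated molecules. Treating the low modes after Grimme brings a barrier of 16.9 kcal/mol at ωB97M-V/def2-TZVP//B3LYP-D3(BJ)/def2-SVP in the gas phase, in free energy (low modes after Grimme, 1 atm), above the separated molecules. On the molar standard state, the harmonic treatment has a barrier of 13.7 kcal/mol at ωB97M-V/def2-TZVP//B3LYP-D3(BJ)/def2-SVP in the gas phase, in free energy (harmonic, 1 M), above the separated molecules. The Grimme treatment on that standard state has a barrier of 15.0 kcal/mol at ωB97M-V/def2-TZVP//B3LYP-D3(BJ)/def2-SVP in the gas phase, in free energy (low modes after Grimme, 1 M), above the separated molecules.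

So far every count began at the separated molecules. The two partners can also sit together as a complex, and from there the calculation has a barrier of 14.4 kcal/mol at ωB97M-V/def2-TZVP//B3LYP-D3(BJ)/def2-SVP in the gas phase, in electronic energy, above the complex of the two partners. In free energy, that starting point has a barrier of 14.9 kcal/mol at ωB97M-V/def2-TZVP//B3LYP-D3(BJ)/def2-SVP in the gas phase, in free energy (harmonic, 1 M), above the complex of the two partners.

How far apart do the two zeros lie? Counted from the complex of the two partners the barrier in electronic energy at B3LYP-D3(BJ)/def2-SVP in the gas phase is 12.5 kcal/mol higher than counted from the separated molecules. The depth of the complex is no sharp number here: in a double-zeta basis close partners borrow each other's basis functions, and that lowers both the complex and the transition state by a few kcal/mol against the separated molecules.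

Now to where the step leads. The path ends with a -17.9 kcal/mol reaction energy at ωB97M-V/def2-TZVP//B3LYP-D3(BJ)/def2-SVP in the gas phase, in electronic energy, between the minima at the two ends of the path. The same two minima also give a -15.6 kcal/mol reaction energy at B3LYP-D3(BJ)/def2-SVP in the gas phase, in electronic energy, between the minima at the two ends of the path. The separate molecules give a -20.8 kcal/mol reaction energy at ωB97M-V/def2-TZVP//B3LYP-D3(BJ)/def2-SVP in the gas phase, in electronic energy, between the separate, relaxed molecules of the two sides. As for that last energy, the blind forecast of -23.0 kcal/mol for the reaction energy in electronic energy between the separate, relaxed molecules of the two sides at ωB97M-V/def2-TZVP//B3LYP-D3(BJ)/def2-SVP in the gas phase came out 2.2 kcal/mol too low.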